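Student: How far along its path does the saddle point of this step lie, and does the step go with its class?

Tutor: Start at the reactant end of the path, where no bond has started to change and two separate molecules stand in the drawing: `Fc1ccccc1[C:1]([CH:6]=[C:3]=[O:7])=[O:2].CO[C:8]#[CH:4]>>CO[c:8]1[o:2][c:1](-c2ccccc2F)[cH:6][c:3](=[O:7])[cH:4]1`.

As drawn, from left to right, this step is a [4+2] cycloaddition of an alpha-oxoketene with an alkyne to a 4H-pyran-4-one.

Let us read the structures atom by atom. One molecule is `Fc1ccccc1[C:1]([CH:6]=[C:3]=[O:7])=[O:2]`. Its carbonyl carbon C1 is double-bonded to O2 and single-bonded to C6. C6 carries a hydrogen and is double-bonded to C3, and C3 is double-bonded in turn to O7. The stretch from C6 through C3 to O7 is the ketene unit. C1 also bears an aryl group: a phenyl ring with a fluorine on the ring carbon next to the one joined to C1. The other molecule is `CO[C:8]#[CH:4]`, an alkyne. Its triple bond runs between C8 and C4. C8 bears a methoxy group, joined through the oxygen of that group, and C4 bears a hydrogen. Neither the fluorine nor the methyl of the methoxy group stands on a reacting atom.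

Now go to the other end of the path. The product is `CO[c:8]1[o:2][c:1](-c2ccccc2F)[cH:6][c:3](=[O:7])[cH:4]1`. It is drawn with a six-membered ring. Walking round that ring, you meet O2, C1, C6, C3, C4 and C8, and then O2 again.

Compare the two ends and the changes can be read off. Two bonds form, each joining one molecule to the other. O2-C8 forms between the carbonyl oxygen and the alkyne carbon with the methoxy group. C3-C4 forms between the central ketene carbon and the alkyne carbon with the hydrogen. No bond breaks as drawn. Inside the old skeletons, C1-C6 rises to a double bond. O2-C1 drops to a single bond, and C6-C3 drops to a single bond as well. C8-C4 drops from a triple to a double bond.

The groups stay where they were. In the product, O2 stands between C1, which bears the aryl group, and C8, which bears the methoxy group. C3 stands between C6 and C4 and carries O7, and C6 and C4 each carry their hydrogen.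

Counted from the complex of the two partners, the energies are electronic, at B3LYP-D3(BJ)/def2-SVP in the gas phase; how far a bond has come is measured by the share made of its change in Wiberg bond order from end to end of the path. The barrier comes to 10.2 kcal/mol, the reaction energy to -66.8 kcal/mol. The saddle point has O2-C8 at 2.63 Å (bond order 0.03) and C3-C4 at 2.09 Å (bond order 0.32). At the saddle point the two forming bonds have come 16% of their way on the mean; its class, 102 steps computed alike, has a median of 24%, with eight of ten from 15% to 27%: this step lies at the lower edge of that span, within a point of its end. Of these steps the half with a reaction energy of -58.8 kcal/mol or under has its saddle points at a median of 21%, the other half at 26%: in this class the bonds have come less far at the saddle points of the more downhill steps; this step is of the more downhill half. The 116 classes computed alike, cut in three by their median reaction energies: in the most downhill third (-107.7 kcal/mol to -31.9 kcal/mol) the classes' saddle points lie at a median of 27%, in the middle third at 40%, in the third at the uphill end (-6.0 kcal/mol to +37.8 kcal/mol) at 51%; this step's class, at -58.8 kcal/mol, is of the first third; for related steps textbooks know this direction, the more downhill the earlier the saddle point, as the Hammond postulate. Over the steps of this step's class the bond in O2-C8's place is the further along at the saddle point in 0 of every 100, the one in C3-C4's place in 81; in 19 the two are level or no call can be made; in this step C3-C4 is the further along. In this step's class the bonds have come within 9 points of the class's median in eight of ten or more of the steps: so much to allow for on a next step of the class; less far the more downhill that next step is.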